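`COc1cccc(O[C@@]23CCC[C@@H](C2)C[C:8](=[O:7])C3)c1.[FeH2:5]<-1<-2(<-[P:2](C)(C)CC[NH:6]2CC[P:3]1(C)C)<-[C-]#[O+]`

The hydrogens H5a and H5b sit on Fe5, beside P2, P3 and N6. N6 also carries H6, and ethylene chains link N6 to P2 and to P3. I write the whole step out. `COc1cccc(O[C@@]23CCC[C@@H](C2)C[C:8](=[O:7])C3)c1.[FeH2:5]<-1<-2(<-[P:2](C)(C)CC[NH:6]2CC[P:3]1(C)C)<-[C-]#[O+]>>COc1cccc(O[C@@]23CCC[C@@H](C2)C[C@H:8]([O-:7])C3)c1.[FeH+:5]<-1<-2(<-[C-]#[O+])<-[P:2](CC[NH:6]2CC[P:3]1(C)C)(C)C`. The step is the shift of a hydride from a pincer complex of iron to a carbonyl group, as far as the ion pair. I turn to the partner. C8 is a ketone carbon, bonded to O7 and to a methylene group on each side. It belongs to a bridged pair of carbon rings. A bridgehead carbon of that frame carries an ether oxygen, and this oxygen leads to a benzene ring with a methoxy group. OrbMol v2 (a neural network potential) provided both energies and geometries. Back to the metal. In the starting complex Fe5 carries carbon monoxide and an amine pincer with two dimethylphosphino arms. Which atoms change partners? In the drawing C8-H5b forms while Fe5-H5b breaks. H5a remains on Fe5 in both drawn structures, and the carbonyl ligand remains there too. The ether and the benzene ring stay untouched. In the drawn end, C8 carries O7, the former H5b and its ring neighbours, as an alkoxide. O7 bears a negative charge there, and Fe5 a positive one. The drawing still leaves things open, and I go through them point by point. How do the partners sit at the start? At the start the two drawn molecules make up a single complex. No bond lengths are given for the start and the end, as too few were checked. How far has H5b travelled at the saddle point? C8-H5b is 1.61 Å at the transition state, and Fe5-H5b is 1.66 Å at the saddle. Has O7 already met H6 there? O7···H6 reads 1.74 Å at the saddle, and N6-H6 is 1.03 Å in the transition state. What has become of the ketone link? O7-C8 reads 1.26 Å at the saddle point. What does the frame around the metal look like? Fe5-N6 stands at 2.06 Å at the saddle, and Fe5-H5a is 1.53 Å in the transition structure. At the saddle point Fe5-P2 comes to 2.19 Å, and at the transition state Fe5-P3 stands at 2.18 Å. Is H5b free of Fe5 at the end? The drawing omits it, but at the end H5b is still held by Fe5 as well. What becomes of H6? H6 stays on N6, and at the end it holds O7 in an ion pair, and its own move was not followed. Now I turn to the energies. OrbMol v2 approximates ωB97M-V/def2-TZVPD, and a small network taught at that level on similar steps corrected the electronic energies. Which spin state applies? The complex was taken as a singlet throughout. The measure is gas-phase electronic energy, from the first minimum. I read a 14.9 kcal/mol barrier. Just one starting arrangement and conformer of the partners was followed. The second minimum sits 11.7 kcal/mol above the first. I also note a barrier of 3.2 kcal/mol for the way back. Zero-point energy is left out of the electronic energies, while a hydrogen moves in this step. Only this one step of the cycle was calculated.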